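The forecaster could see the two drawn molecules, the list of bonds that change, and the method under which a barrier was asked for. It could see no geometry of the saddle point, no energy and no bond order. The drawn reaction is `N#C[C:1]#[N+:7][O-:2].O=C1C=CC(=O)[CH:9]=[C:8]1F>>N#C[C:1]1=[N:7][O:2][C@:8]2(F)C(=O)C=CC(=O)[C@H:9]12`. In the naming used below, partner A is `N#C[C:1]#[N+:7][O-:2]`, which bears C1, O2 and N7, and partner B is `O=C1C=CC(=O)[C:8](F)=[CH:9]1`, which bears C8 and C9. Read off the drawings alone, C1 carries a cyano group and is joined to N7, which bears a formal positive charge, while O2 bears the formal negative one. C8 carries the fluorine atom and C9 carries a hydrogen atom, and both belong to a six-membered ring that holds two carbonyl groups. C1-C9 forms and O2-C8 forms, so a new five-membered ring is fused onto the six-membered one.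

From these drawings the forecaster reasoned that both molecules carry electron-withdrawing groups, and it reasoned that the orbital overlap between them would be only moderate. The barrier was therefore expected to stay clear of very low values. The forecaster argued that bringing two molecules into one would cost entropy, and that this cost would add to the free energy of activation. For the geometry, the forecaster pictured C1 as the dipole atom that would carry the bulk of the bonding change. The contact of C1 with C9 should accordingly be the tighter of the two. The oxygen end was expected to trail, and the contact of O2 with C8 was expected to remain long. Finally, the forecaster reasoned that two new sigma bonds would make the addition strongly exergonic, and it concluded that the saddle point would look like the separated reactants.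

The geometry comes first. At the optimised saddle point the reacting atoms form a ring of five atoms, and the carbon-carbon contact is found as C1-C9 at 2.16 Å at the transition state. On this distance, the forecast of 2.15 Å for C1-C9 was 0.01 Å too short, which counts as a hit. For reference, the finished bond appears as C1-C9 at 1.52 Å at the product end of the path. The other contact of the ring is located as O2-C8 at 2.35 Å at the transition state. The forecast of 2.45 Å for O2-C8 was 0.10 Å too long, which counts as a hit. In the closed ring the same pair of atoms stands as O2-C8 at 1.42 Å at the product end of the path.

Distances alone leave open how much bonding has developed, and for that question a definition is needed: the bond orders are of Wiberg's kind, in the IAO basis and the charges are IAO charges, at B3LYP-D3(BJ)/def2-SVP. By this measure, C1-C9 has made 31% of its change in bond order at the transition state. For the bond to oxygen, O2-C8 has made 19% of its change in bond order. The calculation also reports that on average the two forming bonds stand at 25% of their change in bond order. Where the saddle point lies along the path can then be addressed: the blind forecast that the transition state would be early holds: the transition state is early. On the course of the path as a whole, the path runs in one stage.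

The energies remain, and a convention must precede them: unless something else is named, an energy here is a free energy (harmonic, 1 M) at ωB97M-V/def2-TZVP on geometries from B3LYP-D3(BJ)/def2-SVP in the gas phase, and a barrier is counted from the separated molecules. The overall change from the two molecules to the bicyclic product is computed as a -34.2 kcal/mol reaction energy in free energy (harmonic, 1 M) between the separate, relaxed molecules of the two sides at ωB97M-V/def2-TZVP//B3LYP-D3(BJ)/def2-SVP in the gas phase. What the approach costs each molecule is available in a decomposition, in which the 20.8 kcal/mol of electronic energy to distort partner A, the 4.8 kcal/mol of electronic energy to distort partner B and the electronic interaction energy of -15.5 kcal/mol between them add up to the barrier of 10.1 kcal/mol in electronic energy above the separated molecules at B3LYP-D3(BJ)/def2-SVP in the gas phase. The height of the saddle point depends on the functional applied to the fixed structures, and one of the alternatives yields a barrier in free energy (harmonic, 1 M) above the separated molecules at PBE0-D3(BJ)/def2-TZVP//B3LYP-D3(BJ)/def2-SVP in the gas phase that comes to 21.6 kcal/mol. The reference method of this discussion arrives at a barrier in free energy (harmonic, 1 M) above the separated molecules at ωB97M-V/def2-TZVP//B3LYP-D3(BJ)/def2-SVP in the gas phase that comes to 22.8 kcal/mol. Concerning that height, the blind forecast of 21.0 kcal/mol for the barrier in free energy (harmonic, 1 M) above the separated molecules at ωB97M-V/def2-TZVP//B3LYP-D3(BJ)/def2-SVP in the gas phase was 1.8 kcal/mol too low, which counts as a hit.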